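Here is the step that the forecaster saw: `CC[N+:1](=[CH2:7])[O-:5].O=C[CH:6]=[CH2:9]>>CC[N:1]1[CH2:7][C@H:6](C=O)[CH2:9][O:5]1`. Its first thought would be that both molecules are small. As drawn, from left to right, this step is a 1,3-dipolar cycloaddition of a nitrone to an alkene. Partner A is `[CH2:7]=[N+:1]([O-:5])CC`, which bears N1, O5 and C7, and partner B is `[CH2:9]=[CH:6]C=O`, which bears C6 and C9.

I read the drawing before anything else. C7 is the methylene end of partner A and has a double bond to N1. N1 bears the ethyl group and the positive charge. O5 is bonded to N1 and bears the negative charge. Partner B has the double bond C6-C9. The formyl group stands on C6, and C9 is the methylene end. Two bonds form: C7-C6 and O5-C9. The product ring has five atoms: N1, C7, C6, C9 and O5. C7-N1 drops to a single bond, and so does C6-C9. N1-O5 is drawn as a single bond on both sides. That much I can commit to from the drawing alone.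

Now I follow the forecaster's reasoning. The forecaster judged the nitrone to be a small, electron-rich dipole. It reasoned that the aldehyde group would polarize the alkene and leave C9 the most electrophilic carbon. It expected the richer terminus O5 to reach toward C9. The forecaster concluded that the oxygen-carbon bond should be more advanced than the carbon-carbon bond at the transition state. The forecaster reasoned that two small partners and an activated alkene should keep the electronic barrier modest. It expected the loss of translational and rotational freedom to add to that barrier in free energy. It pictured the alkene and the nitrone as only partly pyramidalized at the transition state, and it concluded that the transition state would be central. The forecaster guessed a free-energy barrier and a length for each forming bond.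

I go to the calculation now, and I take the lengths first. The optimised structure has C7-C6 measuring 2.24 Å at the transition state. The forecast of 2.25 Å for C7-C6 came out 0.01 Å too long, which counts as a hit. Now the oxygen end. Here the calculation has O5-C9 measuring 1.95 Å. The forecast of 2.05 Å for O5-C9 came out 0.10 Å too long, which counts as a hit. I want the end point beside these two. The product carries C7-C6 measuring 1.54 Å at the product end of the path and O5-C9 measuring 1.43 Å.

Next I need a second measure. By bond order is meant the Wiberg bond order in the IAO basis, by charge the IAO charge, at B3LYP-D3(BJ)/def2-SVP. The optimised structure carries a C7-C6 bond order of 0.34 at the transition state and an O5-C9 bond order of 0.45. Inside the two partners, it has a C7-N1 bond order of 1.41, a C6-C9 bond order of 1.41 and an N1-O5 bond order of 1.18. I turn to the two forming bonds again and set each against its product. C7-C6 has covered 34% of the way to its product bond order at the transition state. The oxygen end comes next: O5-C9 has covered 44% of the way to its product bond order. Taking the pair, the two forming bonds have made 39% of their change in bond order on average. The calculation also assigns a synchronicity of 0.86 at the transition state. On the place of the saddle point along the path, the blind forecast that the transition state would be central does not hold: the saddle point is early. The path has a single stage.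

What moves between the partners on the way there? Partner A has given up 0.09 e of charge at the transition state, and partner B has taken up 0.09 e of charge at the transition state. The frontier orbitals come next. The gap from the HOMO of partner A to the LUMO of partner B at B3LYP-D3(BJ)/def2-SVP, 4.2 eV, is smaller than the gap from the HOMO of partner B to the LUMO of partner A at B3LYP-D3(BJ)/def2-SVP, 6.5 eV.

Now the energies, which I have kept for last. Unless something else is named, an energy here is a free energy (low modes after Grimme, 1 M) at M06-2X/def2-TZVP on geometries from B3LYP-D3(BJ)/def2-SVP in the gas phase and a barrier is counted from the complex of the two partners. This step's numbers are for its endo transition state. First I split the cost of reaching the transition state into its parts. The 14.2 kcal/mol of electronic energy to distort partner A, the 9.0 kcal/mol of electronic energy to distort partner B and the electronic interaction energy of -20.6 kcal/mol between them add up to the barrier of 2.6 kcal/mol in electronic energy above the separated molecules at B3LYP-D3(BJ)/def2-SVP in the gas phase. I compare the two partners: the electronic distortion energy of partner B at B3LYP-D3(BJ)/def2-SVP in the gas phase, 9.0 kcal/mol, is smaller than that of partner A, 14.2 kcal/mol. The step also has an end point. Over the whole step the calculation has a reaction energy that comes to -19.7 kcal/mol between the minima at the two ends of the path, in free energy (low modes after Grimme, 1 M) at M06-2X/def2-TZVP//B3LYP-D3(BJ)/def2-SVP in the gas phase. One question remains: how high is the climb from the complex? The calculation gives a 15.2 kcal/mol barrier above the complex of the two partners, in free energy (low modes after Grimme, 1 M) at M06-2X/def2-TZVP//B3LYP-D3(BJ)/def2-SVP in the gas phase. The blind forecast of 20.0 kcal/mol for the barrier in free energy (low modes after Grimme, 1 M) above the complex of the two partners at M06-2X/def2-TZVP//B3LYP-D3(BJ)/def2-SVP in the gas phase came out 4.8 kcal/mol too high.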